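`COC[CH:7]=[CH2:2].N#Cc1cccc([C:4](=[O:5])[O:1][OH:6])c1>>COC[C@@H:7]1[CH2:2][O:6]1.N#Cc1cccc([C:4]([OH:5])=[O:1])c1`

`FC(F)(F)C(F)(F)[CH:7]=[CH2:2].N#Cc1cccc([C:4](=[O:5])[O:1][OH:6])c1>>FC(F)(F)C(F)(F)[C@H:7]1[CH2:2][O:6]1.N#Cc1cccc([C:4]([OH:5])=[O:1])c1`

The two reactions shown share their class: either one, taken from left to right as drawn, is an epoxidation of an alkene by a peracid (the Prilezhaev reaction).

Both reactions use one peracid: a benzene ring with a cyano group on it and, meta to that, the carbon C4, which carries O5 by a double bond and O1 by a single bond, with O1 joined to O6 and O6 to H6. Both also give one carboxylic acid from it. On the left-hand side of each reaction, that peracid stands beside a terminal alkene, with C2 as the methylene end and C7 as the carbon that bears the group. On the right-hand side stand an epoxide, a three-membered ring of two carbons and one oxygen, and the carboxylic acid.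

Three bonds are new on the right-hand side: C2-O6, C7-O6 and H6-O5. Two are gone: O6-H6 and O6-O1. C2-C7 drops to a single bond, O1-C4 rises to a double bond, and C4-O5 drops to a single bond.

The one group changed is the group on C7. In the methoxymethyl member it is a methylene carbon bearing a methoxy group; in the pentafluoroethyl member it is a carbon bearing two fluorines, joined to a carbon bearing three. In both members it sits directly on C7, an atom whose bonds change: an alkene carbon on the left-hand side, a ring carbon of the epoxide on the right-hand side.

Only the level changes; the reaction energies stay electronic and in the gas phase; one definition serves both members: right-hand side less left-hand side, taken between the separate, relaxed molecules of the two sides; structures are not part of the comparison: reactants and products are those optimised at B3LYP-D3(BJ)/def2-SVP for both levels; lower means more negative or less positive, and a lower member is named only where the two differ by more than 1.0 kcal/mol.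

Taken at B3LYP/def2-SVP, the reaction energy is -49.6 kcal/mol in the methoxymethyl member's case and -48.1 kcal/mol in the pentafluoroethyl member's: a difference of 1.5 kcal/mol, and the methoxymethyl member lies lower.

At B3LYP-D3(BJ)/def2-SVP the reaction energy of the methoxymethyl member is -49.8 kcal/mol and that of the pentafluoroethyl member -48.0 kcal/mol, so that the methoxymethyl member lies 1.8 kcal/mol lower.

Run the pentafluoroethyl member's reaction forwards and the methoxymethyl member's backwards, on paper: the energy of that exchange is the pentafluoroethyl member's reaction energy less the methoxymethyl member's.

The step from B3LYP/def2-SVP to B3LYP-D3(BJ)/def2-SVP changes the reaction energy of the methoxymethyl member by -0.2 kcal/mol and that of the pentafluoroethyl member by +0.1 kcal/mol; the difference between the two changes by 0.3 kcal/mol, from +1.5 kcal/mol to +1.8 kcal/mol.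

For 570 pairs from 412 reactions of the class, the median sizes are 0.1 kcal/mol for the shift of a reaction energy and 0.1 kcal/mol for the change of a difference; in eight pairs out of ten the change stays at 0.2 kcal/mol or less; for the 315 pairs that can be ranked at B3LYP/def2-SVP, the ranking at B3LYP-D3(BJ)/def2-SVP is the same in 309, reversed in none and too close to call in 6; this pair is part of that count.

For one more pair from the class, carry the difference at B3LYP/def2-SVP over unchanged; eight times out of ten the difference at B3LYP-D3(BJ)/def2-SVP lies within 0.2 kcal/mol of that; in 309 of the 315 ranked pairs the lower member stays the same; single reaction energies are shifted no more than differences in this class: 0.1 kcal/mol against 0.1 kcal/mol in the median; the counts compare one setting with the other and give no verdict on either level.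

This pair: a change of 0.3 kcal/mol in the difference, outside the 0.2 kcal/mol that covers eight pairs in ten; the methoxymethyl member stays the lower member, at B3LYP/def2-SVP and at B3LYP-D3(BJ)/def2-SVP.

How often such an estimate holds was counted on some computed cases of the class; for further cases it may hold less often.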